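We begin with what the forecaster can see: the drawn structures, the bonds that change, the level, the medium and the question. What it cannot see is any number of the calculation. So let us put the step on the board just as it had it: `CC(C#Cc1n(c2nc(C(N)=O)c[c:1]([Cl:2])c2c1Cl)[C@H]1CCCNC1)(COC)C.C[S-:8]>>CC(C)(COC)C#Cc1c(Cl)c2c(nc(C(N)=O)c[c:1]2[S:8]C)n1[C@@H]1CNCCC1.[Cl-:2]`. The drawing shows an attack of an anion on a halogen-bearing aromatic carbon. On the left C1 carries Cl2, and on the right it carries S8, so C1-S8 forms and C1-Cl2 breaks.

Now we retell the reasoning from those drawings. The forecaster reasoned that charge arriving at C1 could flow onto the ring nitrogen opposite. It reasoned that the carboxamide group would add further acceptance. The forecaster thought that the fused pyrrole nitrogen would donate density into the ring, and it expected a ring only moderately activated. The forecaster reasoned that the thiolate would lose part of its stabilising contacts on moving to C1. The forecaster judged that a soft, fairly stabilised anion would meet some barrier, and that spreading of charge into the ring would keep it well below that of an unactivated arene. The forecaster expected the carbon-chlorine bond to be moderately stretched at the transition state. It expected the forming carbon-sulfur bond to stay clearly longer than in the product, with bonding shared between both groups.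

Now we turn to the calculation. Both energies and geometries are those of OrbMol v2, which is a neural network potential. For the energies we fix one convention: gas-phase electronic energy is meant, measured from the two partners' complex, where nothing else is named. Across the whole step we write down a reaction energy of -43.3 kcal/mol between the minima at either end, where the products remain together as one complex.

How high is the climb? The calculation shows a barrier that comes to 8.5 kcal/mol. The blind forecast of 17.0 kcal/mol for the barrier ended up 8.5 kcal/mol too high. The path was traced from one starting conformer.

The two bonds come next, and we need one more convention for them: GFN2-xTB supplied both the charges and the Wiberg bond orders. We take the forming bond and write its product value on the board, with a C1-S8 length of 1.78 Å in the path's last minimum. Beside it we write the saddle point, which has C1-S8 of length 2.71 Å at the saddle. The forecast of 2.18 Å for C1-S8 ended up 0.53 Å too short. The same picture gives C1-S8 with a bond order of 0.24.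

Now the breaking bond, where the saddle point shows C1-Cl2 with a bond order of 0.96. For its lengths, the board carries C1-Cl2 of length 1.73 Å at the start of the path, and next to that stands C1-Cl2 at 1.74 Å in the transition structure. The guess of 2.02 Å for C1-Cl2 ended up 0.28 Å too long. The potential aims to copy ωB97M-V with def2-TZVPD. A shift fitted to DFT on steps of this kind lowered the energy of the saddle point by three tenths of a kcal/mol.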